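`C/[N+:5]([O-:6])=[CH:2]/c1ccccc1Cl.C[C:9]#[CH:3]`

A methyl group sits on N5 of the nitrone `C/[N+:5]([O-:6])=[CH:2]/c1ccccc1Cl`, and C2 bears one hydrogen and a chlorophenyl ring, with the chlorine on the ring carbon adjacent to the point of attachment. In the alkyne `C[C:9]#[CH:3]`, C9 bears a methyl group and C3 bears one hydrogen. The product as drawn is `C[N:5]1[O:6][C:9](C)=[CH:3][C@H:2]1c1ccccc1Cl`. The step drawn here, read from left to right, is a 1,3-dipolar cycloaddition of a nitrone to an alkyne. The nitrone has a double bond between C2 and N5, a formal positive charge on N5 and a formal negative charge on O6; the alkyne has a triple bond between C3 and C9. On the product side, two bonds are new: C2-C3 joins the aryl-bearing carbon of the nitrone to the hydrogen-bearing end of the alkyne, and O6-C9 joins the oxygen to the methyl-bearing end. C2-N5 drops to a single bond, and C3-C9 is a double bond in the product. The product is a five-membered ring of three carbons, one nitrogen and one oxygen, and it carries no formal charge. In this ring, C2 bears four different groups and is drawn with one configuration. Only the level of the energy changes: the geometries are those of B3LYP-D3(BJ)/def2-SVP; the comparison is of electronic energies in the gas phase; reaction energies are differences between the separate, relaxed molecules of the two sides. The reaction energy of this step is -45.6 kcal/mol at B3LYP-D3(BJ)/def2-SVP, -39.1 kcal/mol at B3LYP-D3(BJ)/def2-TZVP, a shift of +6.5 kcal/mol. Within the class, over 416 counted steps, shifts run from +6.4 kcal/mol to +8.9 kcal/mol in eight cases of ten, with a median of +7.6 kcal/mol; this step is among those counted and lies inside that span. For a further step of this class, the reaction energy at B3LYP-D3(BJ)/def2-TZVP is estimated as the one at B3LYP-D3(BJ)/def2-SVP plus 7.6 kcal/mol, give or take 1.3 kcal/mol, as far as that span reaches from the median; it is the shift's spread that the margin measures: how near either level comes to the true value is another matter. On this step: -45.6 kcal/mol plus 7.6 kcal/mol gives -38.0 kcal/mol; the value computed at B3LYP-D3(BJ)/def2-TZVP is -39.1 kcal/mol; the difference, 1.1 kcal/mol, is inside the margin.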